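All four paths start from the same two molecules, the nitrone `CC(=O)/[CH:3]=[N+:8](/C)[O-:7]` and nitroethene `O=[N+]([O-])[CH:4]=[CH2:2]`. The nitrone carries C3, N8 and O7 in a row, with an acetyl group on C3 and a methyl group on N8; as drawn, N8 bears the positive charge and O7 the negative one. In nitroethene, C4 bears the nitro group and C2 is the bare methylene end. On every path two new bonds form in the same step, one from C3 and one from O7, and the reacting atoms form a ring of five atoms at the transition state. C3-N8 drops to a single bond, and so does C2-C4.

The fork lies in which end meets which. Two paths join C3 to C2 and O7 to C4, and the product `CC(=O)[C@H:3]1[CH2:2][C@@H:4]([N+](=O)[O-])[O:7][N:8]1C` has the nitro-bearing carbon bonded to oxygen. Call these the oxygen pair. The other two join C3 to C4 and O7 to C2, and the product `CC(=O)[C@@H:3]1[C@@H:4]([N+](=O)[O-])[CH2:2][O:7][N:8]1C` has the nitro-bearing carbon bonded to C3. Call these the carbon pair. Each pair splits again into an exo and an endo path, and their products, such as `CC(=O)[C@@H:3]1[CH2:2][C@@H:4]([N+](=O)[O-])[O:7][N:8]1C` beside `CC(=O)[C@H:3]1[CH2:2][C@@H:4]([N+](=O)[O-])[O:7][N:8]1C`, or `CC(=O)[C@H:3]1[C@@H:4]([N+](=O)[O-])[CH2:2][O:7][N:8]1C` beside `CC(=O)[C@@H:3]1[C@@H:4]([N+](=O)[O-])[CH2:2][O:7][N:8]1C`, are drawn with opposite configuration at C3.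

That leaves plain questions for a chemist planning this addition. How high is each barrier? Does the way round matter, and does the choice between exo and endo? For the heights, what follows is electronic energy at ωB97M-V/def2-TZVP on geometries from B3LYP-D3(BJ)/def2-SVP in the gas phase wherever nothing else is named, with each barrier counted from the separated molecules.

Start with the oxygen pair. One member has a barrier of 9.2 kcal/mol in electronic energy above the separated molecules at ωB97M-V/def2-TZVP//B3LYP-D3(BJ)/def2-SVP in the gas phase on the exo substituted carbon at oxygen path. Its partner comes to a barrier of 8.8 kcal/mol in electronic energy above the separated molecules at ωB97M-V/def2-TZVP//B3LYP-D3(BJ)/def2-SVP in the gas phase on the endo substituted carbon at oxygen path. Now the carbon pair. Here one member has a barrier of 6.9 kcal/mol in electronic energy above the separated molecules at ωB97M-V/def2-TZVP//B3LYP-D3(BJ)/def2-SVP in the gas phase on the endo substituted carbon at carbon path. Its partner shows a barrier of 10.1 kcal/mol in electronic energy above the separated molecules at ωB97M-V/def2-TZVP//B3LYP-D3(BJ)/def2-SVP in the gas phase on the exo substituted carbon at carbon path.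

Setting the two endo paths side by side, the endo substituted carbon at carbon path is favoured over the endo substituted carbon at oxygen path, of the paths computed. In numbers, from the endo substituted carbon at carbon path to the endo substituted carbon at oxygen path the barrier in electronic energy above the separated molecules at ωB97M-V/def2-TZVP//B3LYP-D3(BJ)/def2-SVP in the gas phase goes up by 1.9 kcal/mol, from 6.9 kcal/mol to 8.8 kcal/mol. Across all four paths the calculation spans a range of 3.2 kcal/mol between the lowest and the highest value of the barrier in electronic energy above the separated molecules at ωB97M-V/def2-TZVP//B3LYP-D3(BJ)/def2-SVP in the gas phase in the series.

Next, the transition states themselves. Bond orders are Wiberg bond orders in the IAO basis and charges are IAO charges, at B3LYP-D3(BJ)/def2-SVP. How far have the new bonds come on each path? On average the two forming bonds stand at 37% of their change in bond order at the transition state of the exo substituted carbon at oxygen path, and the transition state of the exo substituted carbon at oxygen path is early. On average the two forming bonds stand at 40% of their change in bond order at the transition state of the endo substituted carbon at oxygen path, and the transition state of the endo substituted carbon at oxygen path is early. On average the two forming bonds stand at 43% of their change in bond order at the transition state of the endo substituted carbon at carbon path, and the transition state of the endo substituted carbon at carbon path is central. On average the two forming bonds stand at 41% of their change in bond order at the transition state of the exo substituted carbon at carbon path, and the transition state of the exo substituted carbon at carbon path is central.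

Which new bond has come further in the oxygen pair? At the transition state of the exo substituted carbon at oxygen path, C3-C2 is further along than O7-C4, and at the transition state of the endo substituted carbon at oxygen path, C3-C2 is further along than O7-C4. How evenly do the two bonds form? The oxygen pair shows a synchronicity of 0.77 at the transition state of the exo substituted carbon at oxygen path and a synchronicity of 0.77 at the transition state of the endo substituted carbon at oxygen path. The carbon pair shows a synchronicity of 0.78 at the transition state of the endo substituted carbon at carbon path and a synchronicity of 0.83 at the transition state of the exo substituted carbon at carbon path.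

What about the charge on the two carbons of nitroethene? One exo path has C2 with a charge of -0.29 e at the transition state of the exo substituted carbon at oxygen path and C4 with a charge of -0.07 e. One endo path has C4 with a charge of -0.16 e at the transition state of the endo substituted carbon at carbon path and C2 with a charge of -0.16 e.

Now the reaction energies. In rising order of the reaction energy in electronic energy between the separate, relaxed molecules of the two sides at ωB97M-V/def2-TZVP//B3LYP-D3(BJ)/def2-SVP in the gas phase: the endo substituted carbon at oxygen path, -37.0 kcal/mol, and the exo substituted carbon at oxygen path, -36.7 kcal/mol, about the same; the endo substituted carbon at carbon path, -34.6 kcal/mol; the exo substituted carbon at carbon path, -30.3 kcal/mol. Does the reaction energy go along with the barrier here? Among the four paths, in two of the four pairs that differ in both, the lower barrier in electronic energy above the separated molecules at ωB97M-V/def2-TZVP//B3LYP-D3(BJ)/def2-SVP in the gas phase goes with the lower reaction energy between the separate, relaxed molecules of the two sides, in the other two with the higher: the two do not go one way together.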